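`Cl[C:9]#[N+:3][O-:1].COc1ccc(C[C:5]#[CH:6])cc1>>COc1ccc(C[c:5]2[c:9](Cl)[n:3][o:1][cH:6]2)cc1`

`[CH:9]#[N+:3][O-:1].COc1ccc(C[C:5]#[CH:6])cc1>>COc1ccc(C[c:5]2[cH:9][n:3][o:1][cH:6]2)cc1`

Each of the two reactions drawn here, read from left to right, is a 1,3-dipolar cycloaddition of a nitrile oxide to an alkyne.

The single change between the two structures is the group on C9: a chlorine atom in the chloro member, a hydrogen atom in the hydrogen member. C9 is itself a reacting atom, one that gains a bond, and the group stays attached to it from start to end. The rest of the drawing is shared. The nitrile oxide in each member is a chain of three atoms, C9, N3 and O1, with a triple bond C9-N3, a formal positive charge on N3 and a formal negative charge on O1. The alkyne is the same molecule in both members: its terminal triple bond C5-C6 carries a hydrogen atom on C6 and a methylene group on C5, and that methylene group links to a benzene ring with a methoxy group in the para position. Two bonds form in each member, C9-C5 and O1-C6, and no bond breaks as drawn. C9-N3, C5-C6 and N3-O1 are all drawn as ring bonds of the product. Each product has a five-membered isoxazole ring. Its atoms run O1, N3, C9, C5, C6 and back to O1. In each product the varied group on C9 stands between the ring neighbours N3 and C5, and C5 bears the methylene group.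

The barriers are given in electronic energy, all of them at B3LYP-D3(BJ)/def2-SVP; each structure is the one optimised in the gas phase, with the solvent model added by a single-point calculation; no lower barrier is named where the two lie within 1.0 kcal/mol; for either member a barrier is the height above the separated molecules. In the gas phase, the chloro member has a barrier of 5.0 kcal/mol and the hydrogen member one of 11.3 kcal/mol; between the two lies a gap of 6.3 kcal/mol, the chloro member being the lower. The chloro member's barrier stands at 7.5 kcal/mol and the hydrogen member's at 13.8 kcal/mol in a conductor-like polarizable continuum model of acetonitrile: the two lie 6.3 kcal/mol apart, and the chloro member has the lower barrier. The barriers move by +2.5 kcal/mol for the chloro member and by +2.5 kcal/mol for the hydrogen member between the gas phase and the conductor-like model of acetonitrile; the gap, the hydrogen member's barrier less the chloro member's, stays at +6.3 kcal/mol: unchanged to the tenth. Among 101 counted pairs that 82 reactions of the class form, barriers move by 2.0 kcal/mol in the median, gaps by 0.3 kcal/mol, each taken without its sign; in eight of ten pairs the gap moves by 0.9 kcal/mol at most; counted over the 51 pairs whose gap is called in the gas phase: the same order in the conductor-like model of acetonitrile in 43, the other order in none, too close to call in 8; the count takes in this pair too. With a further pair of the class in view, carry the gap over from the gas phase to the conductor-like model of acetonitrile unchanged and allow 0.9 kcal/mol, which covers eight cases of ten; a barrier by itself moves by 2.0 kcal/mol in the median, at least twice as far as a gap (0.3 kcal/mol); what is counted is what the change of medium does to a pair's gap, not the error of the continuum model. For this pair the gap's move is 0.0 kcal/mol: within the 0.9 kcal/mol that covers eight cases of ten; and the order stands: the lower barrier is the chloro member's in the gas phase and in the conductor-like model of acetonitrile.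

How often such an estimate holds was counted on some computed cases of the class; for further cases it may hold less often.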